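What does it cost to join the two molecules of `COC(=O)C[N+:8](=[CH2:5])[O-:1].COC[N:4]=[CH2:2]>>COC[N:4]1[CH2:5][N:8](CC(=O)OC)[O:1][CH2:2]1` into one ring? The step drawn here, read from left to right, is a 1,3-dipolar cycloaddition of a nitrone to an imine. Partner A is `[CH2:5]=[N+:8]([O-:1])CC(=O)OC`, which bears O1, C5 and N8, and partner B is `[CH2:2]=[N:4]COC`, which bears C2 and N4. In partner A, N8 carries the formal positive charge and O1 the formal negative charge, and C5 is an unsubstituted methylene end doubly bonded to N8. N8 also bears a methylene group that carries the ester group. In partner B, C2 is a methylene end doubly bonded to N4, and N4 bears the methoxymethyl group. Two bonds form: C5-N4 and O1-C2. The C5-N8 double bond drops to a single bond, as does the N4-C2 double bond. The product is neutral, with a five-membered ring of N4, C5, N8, O1 and C2. Three questions stay open. Which partner gives electrons to the other? What does it cost to bend each partner into shape? Where between the two ends of the path does the transition state lie?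

The saddle point, with a single imaginary frequency of 436i cm-1, has 2.08 Å for C5-N4 and 1.92 Å for O1-C2 at the transition state. The finished ring has C5-N4 at 1.46 Å at the product end of the path and O1-C2 at 1.43 Å. Charges are IAO charges and bond orders are Wiberg bond orders in the IAO basis, at B3LYP-D3(BJ)/def2-SVP. How much of each new bond is present at the saddle point? The bond order of O1-C2 at the transition state, 0.48, is larger than that of C5-N4, 0.40. On average the two forming bonds stand at 45% of their change in bond order at the transition state, and the transition state is central. Within the old frameworks, the calculation has a C5-N8 bond order of 1.38 at the transition state, an N4-C2 bond order of 1.45 and an N8-O1 bond order of 1.15. The path has a single stage.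

The direction of electron flow comes from the charge on each partner: partner A has given up 0.09 e of charge at the transition state, and partner B has taken up 0.09 e of charge at the transition state. For the frontier orbitals, the gap from the HOMO of partner B to the LUMO of partner A at B3LYP-D3(BJ)/def2-SVP, 6.2 eV, is larger than the gap from the HOMO of partner A to the LUMO of partner B at B3LYP-D3(BJ)/def2-SVP, 5.5 eV.

Now the energies. Unless something else is named, an energy here is an electronic energy with zero-point energy at M06-2X/def2-TZVP on geometries from B3LYP-D3(BJ)/def2-SVP in the gas phase and a barrier is counted from the separated molecules. This step's numbers are for its exo transition state. The price of bending comes next: the electronic distortion energy of partner B at B3LYP-D3(BJ)/def2-SVP in the gas phase, 12.5 kcal/mol, is smaller than that of partner A, 20.8 kcal/mol. The distorted partners then meet with an electronic interaction energy of -28.8 kcal/mol between the two distorted partners at the transition state at B3LYP-D3(BJ)/def2-SVP in the gas phase. For the whole approach, the calculation gives a barrier that comes to 11.8 kcal/mol in electronic energy with zero-point energy above the separated molecules at M06-2X/def2-TZVP//B3LYP-D3(BJ)/def2-SVP in the gas phase. The step ends with a reaction energy of -26.4 kcal/mol in electronic energy with zero-point energy between the separate, relaxed molecules of the two sides at M06-2X/def2-TZVP//B3LYP-D3(BJ)/def2-SVP in the gas phase.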